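`C=[C:4]([C:7](C)=O)[C:8](N)=[CH2:6]`

Here you have to make C7-C6 and break C7-C4, in the step `C=[C:4]([C:7](C)=O)[C:8](N)=[CH2:6]>>C=[C:4]=[C:8](N)[CH2:6][C:7](C)=O`. By its class are meant the steps of two public data sets, computed anew, that share its pattern of bonds formed, broken and changed in order between the same elements. What are you looking at on the left? The reactant is `[CH2:6]=[C:8](N)[C:4](=C)[C:7](C)=O`, a diene whose two carbon-carbon double bonds are joined through C4-C8. C4 carries three partners: a methylene end by a double bond, then C8, then C7, the carbonyl carbon of an acetyl group. C8 carries an amino group and is double-bonded to C6, the second methylene end, with its two hydrogens. And what sits at C7? An oxygen by a double bond and a methyl group, and both stay on C7 through the step. The atoms on the two sides are the same: nothing enters and nothing leaves, and neither side has a formal charge. Where does the acetyl group go? C4, C8 and C6 make a chain of three carbons, and the acetyl group passes from one end of that chain to the other. One bond forms, C7-C6, and one breaks, C7-C4. C4-C8 rises to a double bond, and C8-C6 drops to a single bond. How many atoms take part? Four: C7, C4, C8 and C6, and at the saddle point these reacting atoms form a ring of four atoms. Neither molecule as drawn has a ring. The product is `C=[C:4]=[C:8](N)[CH2:6][C:7](C)=O`, an allene: C4 now has a double bond on each side, and C6 now bears the acetyl group.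

Both barriers are electronic energies in the gas phase, counted from the minimum at the reactant end of the path, on geometries from B3LYP-D3(BJ)/def2-SVP. At B3LYP/def2-SVP this step's barrier is 57.7 kcal/mol, at B3LYP-D3(BJ)/def2-SVP 58.1 kcal/mol: a move by +0.4 kcal/mol. For that change the class's median is -0.4 kcal/mol over 808 steps computed alike; eight of ten lie between -1.4 kcal/mol and +0.4 kcal/mol; this step lies at the upper edge of that span. A small median move, -0.4 kcal/mol: what counts on a next step of this class computed alike is the allowance, 1.0 kcal/mol around the barrier at B3LYP/def2-SVP with the median added: it held in eight of ten or more of these steps. For this step too the sum came within the allowance: 57.3 kcal/mol, 0.8 kcal/mol from its barrier at B3LYP-D3(BJ)/def2-SVP; with nothing added the two barriers lie 0.4 kcal/mol apart; this step is one of the 808 steps counted.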